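`[CH2:5]1[CH2:1][N:2](S(=O)(=O)N2CCc3nc(C#Cc4ccccc4)sc3C2)[CH2:4][CH2:3][CH2:6]1`

The part that moves is the saturated ring C1-C5-C6-C3-C4-N2 in this sulfonyl compound: `[CH2:5]1[CH2:1][N:2](S(=O)(=O)N2CCc3nc(C#Cc4ccccc4)sc3C2)[CH2:4][CH2:3][CH2:6]1`. The sulfonyl group joins N2 to the nitrogen of a second ring, which is fused to a thiazole carrying a phenylethynyl group. What happens here is a piperidine ring passing out of its chair. The ring starts as a chair and finishes as a twist-boat. Structures and energies were taken from a neural network potential, OrbMol v2.

The forecaster began from the drawing, treating the saturated ring without carbon substituents as a cyclohexane-like case, in which the chair had to pass a half-chair-like crest with several ring torsions near eclipsing before relaxing into the twist-boat. The main perturbation was placed at N2, whose lone pair was taken to be delocalised toward sulfur, leaving that nitrogen flatter than an amine nitrogen. A flatter centre, with a softer torsional profile and fewer eclipsing hydrogen contacts along N2-C1 and N2-C4 than a methylene would bring, was thought to make the crest a little cheaper than in the carbocycle, though the shorter carbon-nitrogen bonds were held to offset this slightly by tightening the ring. The large sulfonyl group, sitting on a nearly planar centre, was given no strong axial-equatorial preference, and in the twist-boat the forecaster allowed only modest new contact between its oxygens and the hydrogens on C1 and C4, relieved by rotation about the link from sulfur to N2. The fused thiazole and phenylethynyl portion was judged remote, a spectator with little gas-phase contact with the moving ring. The forecast thus put the barrier slightly below the carbocyclic value and the twist-boat above the chair, with most of the carbocyclic strain retained and eased slightly by the flattened nitrogen.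

Barriers count from the starting form, as gas-phase electronic energy. The path from the chair crosses an 11.1 kcal/mol barrier. The path was traced from a single starting conformer. The end lies 5.4 kcal/mol above the start, leaving 5.7 kcal/mol for the reverse step. The potential approximates ωB97M-V/def2-TZVPD. On the barrier the forecaster named 9.5 kcal/mol, which is 1.6 kcal/mol too low. The guess of 4.5 kcal/mol for the end minus the start lay 0.9 kcal/mol too low. The forecast's argument rested on the geometry of the sulfonyl-bearing centre. At the saddle point the total of the bond angles around N2 comes to 341°; it is about 345° in the chair and about 350° in the twist-boat. A second descriptor covers the whole moving part. The ring's puckering amplitude is 0.58 Å in the chair, 0.59 Å at the saddle point and 0.78 Å in the twist-boat. The step ends before the inverted chair, which was not calculated.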